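`Fc1ccc(-c2nc3sccn3c2[CH:4]=[O:3])cc1.[RuH2:6]<-1<-2(<-[C-]#[O+])<-[P](C(C)C)(C(C)C)CC[NH:1]2CC[P]1(C(C)C)C(C)C`

We begin with what stays the same on both sides of the step: the fluorophenyl group, the fused ring system of sulfur and nitrogen that carries it, the isopropyl groups on phosphorus, the unnamed hydride on Ru6, and H1 on N1. Here is the step, a ruthenium pincer hydride meeting a heteroaryl aldehyde: `Fc1ccc(-c2nc3sccn3c2[CH:4]=[O:3])cc1.[RuH2:6]<-1<-2(<-[C-]#[O+])<-[P](C(C)C)(C(C)C)CC[NH:1]2CC[P]1(C(C)C)C(C)C>>Fc1ccc(-c2nc3sccn3c2[CH2:4][O-:3])cc1.[RuH+:6]<-1<-2(<-[NH:1](CC[P]2(C(C)C)C(C)C)CC[P]1(C(C)C)C(C)C)<-[C-]#[O+]`

Behind both energies and geometries stands OrbMol v2, a neural network potential. We read the metal first. The ligands of Ru6 at the start include carbon monoxide and an amine pincer with two diisopropylphosphino arms. An ethane bridge joins N1 to each phosphorus, and N1 and both phosphorus atoms lend electrons to Ru6. The step is the shift of a hydride from a pincer complex of ruthenium to a carbonyl group, as far as the ion pair. The aldehyde sits on the ring carbon beside the fusion nitrogen, with C4 bonded to O3, and H6 starts on Ru6. By the drawing, C4-H6 forms while Ru6-H6 breaks. On the far side of the drawing, C4 carries the former H6, O3 carries a negative charge, and Ru6 carries a positive charge.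

The drawing leaves us some questions. Are the partners apart at the start? The two drawn molecules form one complex at the start. Does H6 let go of the metal altogether? The drawing omits it, but at the end H6 is still held by Ru6 as well. Where does O3 finish, with that negative charge? The step ends at an ion pair, in which O3 is held by H1 on N1. What can we say of the shape in the reactant form and in the product form? No bond lengths are given for the start and the end, as too few were checked.

Now we follow H6 on its way between the metal and the carbon: C4-H6 measures 1.60 Å in the transition structure, and at the saddle point Ru6-H6 measures 1.79 Å. Then we turn to the pincer hydrogen: O3···H1 is 1.86 Å at the saddle point, and N1-H1 is 1.03 Å in the transition structure. We add the carbonyl and the pincer anchor: O3-C4 is 1.25 Å in the transition structure, and Ru6-N1 is 2.18 Å at the saddle point. The angles complete our sketch: the angle Ru6-H6-C4 is 140° at the saddle point, and the angle N1-H1-O3 is 148° in the transition state.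

OrbMol v2 approximates ωB97M-V/def2-TZVPD, and a small network trained at that level on like steps corrected the electronic energies. The electronic energies include no zero-point energy, and a hydrogen moves in this step. Values are gas-phase electronic energy, measured from the starting form. We read a 6.9 kcal/mol barrier for the step. The barrier starts from one arrangement and conformer of the partners, and a lower one is not ruled out. The end lies 3.5 kcal/mol above the start. Only this one step of the cycle was computed.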